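We draw `N1(CCN(Cc2[c:12](C)[n:6](-[c:4]3ccc(F)c[cH:8]3)[c:2]([cH:1]2)-[c:7]2[c:9]([Cl:11])ccc[cH:5]2)CC1)C` on the board. We start at the methyl group on the far nitrogen of the piperazine ring, cross that ring to its other nitrogen, and step over a methylene carbon onto a pyrrole ring. There the carbon bearing the methylene sits between C1 and C12, and C12 carries a methyl group. From C1 we walk on to C2, whose neighbour in the ring is N6. N6-C4 leads out to a fluorophenyl ring, and C2-C7 leads out to a chlorophenyl ring. A neural network potential named OrbMol v2 gave structures and energies. We mark C7-C2 on the board and circle the atoms around it. No bond forms or breaks: this is the passage of two linked aromatic rings through one plane. Next to the axis, C9 bears a chlorine, C5 bears a hydrogen, N6 bears an aryl ring and C1 bears a hydrogen. Going through the plane brings C9 past C1 and C5 past N6.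

The drawing leaves us with questions. How far apart do the ring planes lie at each stage? How tight do the contacts get as the rings pass? Does the fluorophenyl ring sit still? What does the passage cost, and which form ends lower?

We take the shape first. The angle between the two ring planes reads 1° at the top of the barrier, against about 60° in the starting form and about 55° in the final form. At the top of the barrier the torsion C9-C7-C2-N6 comes to 179°. Where C9 passes C1, Cl11···H1 closes to 2.38 Å at the top of the barrier. Where C5 passes N6, H5···C4 closes to 2.19 Å at the top of the barrier. C7-C2 measures 1.48 Å at the top of the barrier, against 1.47 Å in the starting form and 1.47 Å in the final form. The group joined through N6-C4 turns as well. The potential mimics ωB97M-V with def2-TZVPD. Now we write the energies beside the shapes. Gas-phase electronic energy is meant, measured from the first minimum, if nothing else is said. We read a barrier of 8.2 kcal/mol in electronic energy, and beside it a barrier of 9.4 kcal/mol in free energy at 298 K, low modes after Grimme. The path started from one starting conformer. End minus start is 0.4 kcal/mol in electronic energy, too little to call one the lower. In free energy at 298 K the end lies at 0.5 kcal/mol against the start. Only this passage was computed, not the one that brings C9 past N6.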